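What has to happen in `C=C(C)N(N)[CH:5](C)[OH:3]>>C=C(C)N(N)[C:5](C)=[O:3].[H][H]`, and how high is the barrier of that step?

Start with the bonds to make and break: H3-H5 forms, C5-H5 and O3-H3 break, and C5-O3 rises to a double bond. A hydrogen-hydrogen bond forms, a carbon-hydrogen bond breaks, a hydrogen-oxygen bond breaks and a carbon-oxygen single bond becomes a double bond: this step and the other members of its class, steps that start from one molecule, taken from two public data sets and computed anew, share this pattern of bonds. For the class it counts which bonds change and which of them share an atom, nothing else in the molecule; no member has more than 9 non-hydrogen atoms.

Now look at the molecule that carries these changes. The reactant `C=C(C)N(N)[CH:5](C)[OH:3]` is a substituted hydrazine with one hydroxyl group, and no ring is drawn in it. O3 is the oxygen of that hydroxyl group, and H3 is its hydrogen. C5 is the carbon that holds the hydroxyl group; besides O3 it bears H5, a methyl group and a nitrogen. That nitrogen has three substituents: C5, an amino group and an isopropenyl group, whose central carbon bears a methyl group and a methylene end joined by a double bond. The two hydrogens of the new bond stand on neighbouring atoms, H3 on O3 and H5 on C5. At the saddle point, H3, H5, C5 and O3 form a ring of four atoms. The products are the hydrazide `C=C(C)N(N)[C:5](C)=[O:3]`, in which C5 is a carbonyl carbon bearing the methyl group and the nitrogen, and dihydrogen, `[H][H]`.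

Measured from the minimum at the reactant end of the path, the two barriers share one level, B3LYP-D3(BJ)/def2-SVP, which also gave geometries and harmonic frequencies; the gas counts as ideal, 1 atm, 298.15 K; in this class one molecule passes through the saddle point. To the electronic barrier are added the changes in zero-point energy and thermal enthalpy and the entropy term, which is minus the temperature times the change in entropy. For this step the calculation gives 72.9 kcal/mol in electronic energy and 65.1 kcal/mol in free energy: its correction is -7.8 kcal/mol. One molecule keeps its translation and nearly all its rotation: the entropy term alone comes to -0.4 kcal/mol. In the 102 steps counted for this class the median correction is -5.9 kcal/mol, four in five from -6.9 kcal/mol to -5.4 kcal/mol; this step's correction lies under that range. The rule to carry over: electronic barrier less 5.9 kcal/mol gives the barrier in free energy, within 1.0 kcal/mol for at least four in five counted steps. Applied here the rule yields 67.0 kcal/mol, the calculation 65.1 kcal/mol; that leaves 1.9 kcal/mol, which is outside the margin.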